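`C=C/[CH:1]=[N+:8](/C)[O-:9].FC(F)(F)[C:2]#[N:7]>>C=C[C@@H:1]1[N:8](C)[O:9][C:2](C(F)(F)F)=[N:7]1`

`C=C/[CH:1]=[N+:8](/C)[O-:9].c1coc([C:2]#[N:7])n1>>C=C[C@@H:1]1[N:8](C)[O:9][C:2](c2ncco2)=[N:7]1`

Taken from left to right as drawn, the one reaction is a 1,3-dipolar cycloaddition of a nitrone to a cyano group and so is the other.

The same nitrone stands on the left-hand side of both reactions: C1, which carries a vinyl group, is double-bonded to N8; N8, formally positive, carries a methyl group and the formally negative O9. Beside it stands a molecule with a cyano group, in which C2 is triple-bonded to N7. The right-hand side of each reaction is one molecule containing a ring of five atoms, which runs C1, N7, C2, O9, N8 and back to C1. Two bonds form, C1-N7 and O9-C2. C1-N8 drops to a single bond, and N7-C2, triple on the left-hand side, is double on the right-hand side. The formal charges on N8 and O9 are gone, and C1 is a stereocentre as drawn. The one group changed is the substituent on C2. The trifluoromethyl member has a trifluoromethyl group there. The oxazol-2-yl member has an oxazol-2-yl group, joined through the ring carbon between the ring oxygen and the ring nitrogen. On the left-hand side this group is bonded to the cyano carbon C2, and on the right-hand side to the ring atom C2, between O9 and N7. On each side, then, it sits directly on an atom whose bonds change.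

In the solvent model no structure is relaxed again: reactants and products stand as optimised in the gas phase; only the medium changes; the reaction energies stay electronic and at B3LYP-D3(BJ)/def2-SVP; right-hand side less left-hand side, taken between the separate, relaxed molecules of the two sides: that is either member's reaction energy; two reaction energies within 1.0 kcal/mol of each other are too close to call; otherwise the more negative one is named as the lower.

The reaction energies in the gas phase are -25.3 kcal/mol (the trifluoromethyl member) and -21.0 kcal/mol (the oxazol-2-yl member): the trifluoromethyl member is lower in reaction energy by 4.3 kcal/mol.

In a conductor-like polarizable continuum model of acetonitrile the trifluoromethyl member shows a reaction energy of -21.3 kcal/mol, the oxazol-2-yl member one of -17.3 kcal/mol: a difference of 4.0 kcal/mol, and the trifluoromethyl member lies lower.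

Subtracting the trifluoromethyl member's reaction energy from the oxazol-2-yl member's gives the energy of a formal exchange: the oxazol-2-yl member's reaction forwards, the trifluoromethyl member's backwards.

The step from the gas phase to the conductor-like model of acetonitrile changes the reaction energy of the trifluoromethyl member by +4.0 kcal/mol and that of the oxazol-2-yl member by +3.7 kcal/mol; the difference reads +4.3 kcal/mol in the gas phase and +4.0 kcal/mol in the conductor-like model of acetonitrile and so changes by 0.3 kcal/mol.

The count for this class covers 48 pairs built from 43 reactions: the median shift of a reaction energy is 5.1 kcal/mol in size, the median change of a difference 0.7 kcal/mol; eight in ten differences change by 2.6 kcal/mol or less; a lower member is named in the gas phase in 27 pairs; in the conductor-like model of acetonitrile that member stays lower in 25, gives way in 2, and the call is too close in none; this pair was itself counted.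

In the case of one more pair from this class, carry the difference in the gas phase over unchanged; eight times out of ten the difference in the conductor-like model of acetonitrile lies within 2.6 kcal/mol of that; the ranking is kept in 25 of 27 ranked pairs; the 0.7 kcal/mol of a difference compares with 5.1 kcal/mol for a reaction energy on its own: at least double; what is measured is the change of medium, not the error of the continuum model.

The rule, applied to this pair, misses by 0.3 kcal/mol, within the 2.6 kcal/mol allowed; the ranking is the same both times: the trifluoromethyl member lies lower in the gas phase and in the conductor-like model of acetonitrile.

How often such an estimate holds was counted on some computed cases of the class; for further cases it may hold less often.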